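The reaction as drawn for the first member is `c1ccc([C:6]#[N+:2][CH2-:7])cc1.Clc1cccc([C:8]#[CH:1])c1>>Clc1cccc([C:8]2=[CH:1][CH2:7][N:2]=[C:6]2c2ccccc2)c1`. On one side, a phenyl ring stands on C6, N2 lies between C6 and C7, and C7 is a methylene end. On the other side, C1 carries one hydrogen and C8 carries an aryl ring. The bonds C6-C8 and C7-C1 form, and a ring closes through C6, N2, C7, C1 and C8. In the product, C8-C1 and C6-N2, both triple bonds at the start, are drawn as double bonds and C7-N2 as a single bond.

What is changed between the two reactions? Only the ring on C8. The 3-chlorophenyl member starts from `[CH:1]#[C:8]c1cccc(Cl)c1` and the pentafluorophenyl member from `[CH:1]#[C:8]c1c(F)c(F)c(F)c(F)c1F`, while the partner `[CH2-][N+]#Cc1ccccc1` stays the same. The varied group sits directly on C8, where a new bond forms.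

What should this swap do to the barrier? The forecaster reasoned that the barrier would depend mainly on how well the alkyne side could take up negative charge at C8 and its ring. It judged that five fluorines would make that ring a much better acceptor than one meta chlorine could. The two ortho fluorines might add mild repulsion toward the phenyl ring on C6, but the forecaster thought that the electronic gain should outweigh it. The forecaster concluded that the pentafluorophenyl member should have the lower barrier, and it judged how wide the gap should be.

Unless something else is named, an energy here is an electronic energy at ωB97M-V/def2-TZVP on geometries from B3LYP-D3(BJ)/def2-SVP in the gas phase, and a barrier is counted from the separated molecules. On the order of the two members, the blind forecast that the pentafluorophenyl member would have the lower barrier holds: the barrier in electronic energy above the separated molecules at ωB97M-V/def2-TZVP//B3LYP-D3(BJ)/def2-SVP in the gas phase for the 3-chlorophenyl member, 7.2 kcal/mol, is higher than that for the pentafluorophenyl member, 4.1 kcal/mol. The blind forecast of 2.5 kcal/mol for the gap by which the pentafluorophenyl member would lie below the other, both barriers taken in electronic energy above the separated molecules at ωB97M-V/def2-TZVP//B3LYP-D3(BJ)/def2-SVP in the gas phase, came out 0.6 kcal/mol too small, which counts as a hit.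

How far apart do the two members stand? In the calculation, the barrier in electronic energy above the separated molecules at ωB97M-V/def2-TZVP//B3LYP-D3(BJ)/def2-SVP in the gas phase of the 3-chlorophenyl member lies 3.1 kcal/mol above that of the pentafluorophenyl member.

What do the two transition states look like? By bond order is meant the Wiberg bond order in the IAO basis, by charge the IAO charge, at B3LYP-D3(BJ)/def2-SVP. The transition state is early in both members. For the two new bonds and the atoms C6, C7 and C8, the two members are about the same in the mean share of their change in bond order that the two forming bonds have made, the charge on C6, the charge on C7 and the charge on C8, all at the transition state.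

Which reacting atom remains? That is C1, the partner of C8 in the triple bond. The charge on C1 at the transition state of the pentafluorophenyl member, -0.20 e, is more positive than that at the transition state of the 3-chlorophenyl member, -0.23 e.

How evenly do the two forming bonds change in each member? The synchronicity at the transition state of the pentafluorophenyl member, 0.59, is smaller than that at the transition state of the 3-chlorophenyl member, 0.65.

Where does the step end? The reaction energy in electronic energy between the separate, relaxed molecules of the two sides at ωB97M-V/def2-TZVP//B3LYP-D3(BJ)/def2-SVP in the gas phase for the pentafluorophenyl member, -97.2 kcal/mol, is lower than that for the 3-chlorophenyl member, -95.5 kcal/mol.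

How do the barriers look with the method that supplied the geometries? The barrier in electronic energy above the separated molecules at B3LYP-D3(BJ)/def2-SVP in the gas phase for the pentafluorophenyl member, -2.1 kcal/mol, is lower than that for the 3-chlorophenyl member, 1.5 kcal/mol.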